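`CC/[C:1](=[N:8]\C)[O:5][c:9]1ccccc1>>CC[C:1]([N:8](C)[c:9]1ccccc1)=[O:5]`

`C/[N:8]=[C:1](\c1ccco1)[O:5][c:9]1ccccc1>>C[N:8]([C:1](c1ccco1)=[O:5])[c:9]1ccccc1`

Taken from left to right as drawn, the one reaction is a Chapman rearrangement and so is the other.

The one change between the two structures is the group on C1: an ethyl group in the ethyl member, a 2-furyl group in the 2-furyl member. Left-hand side, both members: a phenyl imidate. There C1 carries the changed group, a double bond to N8 and a single bond to O5; N8 carries a methyl group, and O5 is bonded to C9 of the phenyl ring. Right-hand side, both members: a tertiary amide. The right-hand side has a C9-N8 bond that the left-hand side lacks, and the C9-O5 bond is gone. C1-N8 drops to a single bond, and O5-C1 rises to a double bond.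

Now the changed group itself. On both sides of both reactions it sits directly on C1, an atom whose bonds change. O5 and N8 are each one bond away from C1, so the group is next to both of them. C9 is two bonds away from C1 on each side. The ethyl group is bonded to C1 through its methylene carbon. The 2-furyl group is a five-membered ring with one oxygen in it. Its carbon next to that ring oxygen is the atom bonded to C1.

The structures of reactants and products were optimised once, at B3LYP-D3(BJ)/def2-SVP, and both levels use them; the four reaction energies are electronic energies, computed for the gas phase; lower means further towards the negative; at 1.0 kcal/mol or less apart, two reaction energies are too close to call; both reaction energies are defined alike: the difference between the reactant and the product, each at its lowest located minimum, with the left-hand side subtracted.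

The reaction energies at M06-2X/def2-TZVP are -19.7 kcal/mol (the ethyl member) and -18.2 kcal/mol (the 2-furyl member): the ethyl member is lower in reaction energy by 1.5 kcal/mol.

The ethyl member has a reaction energy of -20.7 kcal/mol at ωB97M-V/def2-TZVP, the 2-furyl member one of -19.9 kcal/mol; the two differ by 0.8 kcal/mol: too close to call.

Subtracting the ethyl member's reaction energy from the 2-furyl member's gives the energy of a formal exchange: the 2-furyl member's reaction forwards, the ethyl member's backwards.

Between M06-2X/def2-TZVP and ωB97M-V/def2-TZVP the shifts in reaction energy are -1.0 kcal/mol for the ethyl member, -1.7 kcal/mol for the 2-furyl member; the difference was +1.5 kcal/mol and becomes +0.8 kcal/mol: a change of 0.7 kcal/mol.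

Within the class (178 counted pairs from 132 reactions), this change of level shifts a reaction energy by 1.2 kcal/mol and the difference within a pair by 0.1 kcal/mol, median sizes; in eight pairs out of ten the difference changes by at most 0.4 kcal/mol; a lower member can be named at M06-2X/def2-TZVP in 67 pairs: at ωB97M-V/def2-TZVP the same member is lower in 57, the other in none, and the call is too close in 10; this pair was itself counted.

On a further pair from this class, estimate the difference at ωB97M-V/def2-TZVP by the one at M06-2X/def2-TZVP; eight times out of ten the two lie within 0.4 kcal/mol; the lower member stays the lower in 57 of 67 pairs that can be ranked; single reaction energies are shifted at least twice as much, 1.2 kcal/mol against 0.1 kcal/mol in the median; whether either level is right in itself, these counts do not say.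

Held against that rule, this pair's difference changes by 0.7 kcal/mol, outside the rule's 0.4 kcal/mol; at M06-2X/def2-TZVP the lower reaction energy belongs to the ethyl member; at ωB97M-V/def2-TZVP the call is too close.

How often such an estimate holds was counted on some computed cases of the class; for further cases it may hold less often.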